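Start with the groups you can read off this drawing, class: `[H]/N=[C:2](/O)[C:6](C)(C)[C:3](N)=[O:9]>>[H]/N=[C:2](/O)[C:3]1(N)[O:9][C:6]1(C)C`. A carbon-carbon bond forms, a carbon-oxygen bond forms, a carbon-carbon bond breaks and a carbon-oxygen double bond becomes a single bond: this step and the other members of its class, steps that start from one molecule, taken from two public data sets and computed anew, share this pattern of bonds. Of a structure only the changing bonds, and which of them have an atom in common, decide on membership; 10 non-hydrogen atoms is the largest member's size. What sits on the reacting atoms? C6 is a quaternary carbon: it carries two methyl groups and stands between C2 and C3. C2 carries a hydroxyl group and a double bond to an imine nitrogen, and that nitrogen bears one hydrogen. C3 is the carbon of a primary amide: it carries an amino group and a double bond to O9. Which bonds change? You can take the carbon C2 with its groups as one unit, and that unit changes its neighbour: C6-C2 breaks and C3-C2 forms. The oxygen gains a new partner as well: C6-O9 forms, and C3-O9 drops to a single bond. What is new in the product? You now have a three-membered ring made of C3, O9 and C6, with oxygen as its one heteroatom. C3 now bears the amino group and C2 besides its two ring bonds, C6 bears two methyl groups besides its two ring bonds, and O9 links two carbons. Counted from the minimum at the reactant end of the path: electronic energies, gas phase, geometries from B3LYP-D3(BJ)/def2-SVP throughout. This step's barrier is 87.1 kcal/mol at B3LYP-D3(BJ)/def2-SVP and 87.8 kcal/mol at ωB97M-V/def2-TZVP: it moves by +0.7 kcal/mol. Among the 119 steps of its class computed alike the median move is -0.3 kcal/mol; between -3.0 kcal/mol and +3.2 kcal/mol lie eight of ten: this step lies inside that span. A small median move, -0.3 kcal/mol: the allowance is what to mind; for a next step computed alike expect the barrier at ωB97M-V/def2-TZVP within 3.5 kcal/mol of its barrier at B3LYP-D3(BJ)/def2-SVP plus the class's median: it held in eight of ten or more of these steps. With nothing added this step's barriers at B3LYP-D3(BJ)/def2-SVP and at ωB97M-V/def2-TZVP lie 0.7 kcal/mol apart; adding the median gives 86.8 kcal/mol and leaves 1.0 kcal/mol: within the allowance; here the barrier at B3LYP-D3(BJ)/def2-SVP taken as it is lies nearer than the sum. The 119 steps counted include this step.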